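I start at the reactant end, where every bond is still as drawn. The step is `CS(=O)(=O)[N:1]=[N+:3]=[N-:2].c1cncc([C:4]#[CH:9])c1>>CS(=O)(=O)[n:1]1[n:3][n:2][cH:9][c:4]1-c1cccnc1`. I read the left side atom by atom. The azide is a chain of three nitrogens, N1, N3 and N2. N1 carries the methylsulfonyl group. N3 is the middle atom and bears the formal plus charge. N2 is the terminal atom of the chain and bears the formal minus charge. The alkyne has two carbons, C4 and C9. C4 carries the pyridine ring, and C9 carries the hydrogen.

Now the right side. A five-membered ring stands there, with N1, N3, N2, C9 and C4 as its atoms. The methylsulfonyl group is still on N1 and the pyridine ring is still on C4, so the two substituted ring atoms are neighbours. The step drawn here, read from left to right, is a 1,3-dipolar cycloaddition of an azide to an alkyne.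

I count what must change. Two bonds form: N1-C4 and N2-C9. No atom is lost. C4-C9 is drawn as a triple bond on the left, and N3-N2 as a double bond.

Energies need a convention. Unless something else is named, barriers are counted from the complex of the two partners and given in electronic energy, in the gas phase, at B3LYP-D3(BJ)/def2-SVP. Bonds need one too. By bond order is meant the Wiberg bond order in the IAO basis.

Now I walk the path. I look at the pair N1 and C4, then at the pair N2 and C9. Where do they stand near the start of the stretch in which the bonds change? At 3% of the stretch of the path in which the bonds change, the electronic energy at B3LYP-D3(BJ)/def2-SVP in the gas phase is 14.4 kcal/mol above the complex of the two partners, with N1-C4 at 2.49 Å (bond order 0.06), N2-C9 at 2.44 Å (0.09).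

I commit to that and go on to the top of the climb. How high is the barrier? The calculation gives a barrier of 20.7 kcal/mol in electronic energy above the complex of the two partners at B3LYP-D3(BJ)/def2-SVP in the gas phase. Beside it stands a barrier of 26.1 kcal/mol in electronic energy above the complex of the two partners at ωB97M-V/def2-TZVP//B3LYP-D3(BJ)/def2-SVP in the gas phase.

Where does the transition state lie? 30% of the stretch of the path in which the bonds change lies before the transition state. How far have the two forming bonds come there? The two forming bonds have made 23% of their change in bond order at the transition state, on average: by that measure (under 40% early, over 60% late) it is early; where it lies on the way, in per cent of the stretch, is another measure. The path runs in one stage.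

I go on and look at N1-C4 and N2-C9 again. Where do they stand by now? At 76% of the stretch of the path in which the bonds change, the electronic energy at B3LYP-D3(BJ)/def2-SVP in the gas phase is 13.5 kcal/mol below the complex of the two partners, with N1-C4 at 1.83 Å (bond order 0.79), N2-C9 at 1.44 Å (1.15). At 76% of that stretch the path is not yet at its end: the energy there lies 45.1 kcal/mol above the minimum at the product end of the path. Overall I have a reaction energy of -58.6 kcal/mol in electronic energy between the minima at the two ends of the path at B3LYP-D3(BJ)/def2-SVP in the gas phase.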